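What can be taken for granted about this step, and what has to be checked? Begin with the drawing alone: `N#Cc1ccc([N:7]=[N+:9]=[N-:2])cc1.O=C1NC(=O)[CH:4]=[CH:3]1>>N#Cc1ccc([N:7]2[N:9]=[N:2][C@H:4]3C(=O)NC(=O)[C@@H:3]23)cc1`. N7 is the azide nitrogen that carries the benzene ring, and the cyano group stands on that ring, para to N7. N9 is the middle nitrogen and N2 the terminal one. C3 and C4 are the two carbons of the double bond. Each bears one hydrogen and one carbonyl group, and both carbonyl groups belong to the same five-membered ring. Two bonds form, N7-C3 and N2-C4. The C3-C4 double bond drops to a single bond, and the N7-N9 double bond drops to a single bond.

The step drawn here, read from left to right, is a 1,3-dipolar cycloaddition of an azide to an alkene.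

At the saddle point the reacting atoms N7, N9, N2, C4 and C3 form a ring. That saddle point and the minima on both sides were optimised at B3LYP-D3(BJ)/def2-SVP, and every other level here is a single point on those structures.

What has to be known before anyone quotes a barrier for this step? Its level, to begin with. For the figures that open the comparison, here the level is B3LYP-D3(BJ)/def2-SVP in the gas phase, energies are told in electronic energy and a barrier is measured from the separated molecules, save where something else is named. What does each other level do to the barrier, in which direction, and by how many kilocalories? First, with the basis set unchanged, going from B3LYP-D3(BJ)/def2-SVP to B3LYP/def2-SVP//B3LYP-D3(BJ)/def2-SVP, in electronic energy in the gas phase, raises the barrier, counted from the separated molecules, by 7.8 kcal/mol. Next, with that basis set and another functional, going from B3LYP-D3(BJ)/def2-SVP to ωB97X-D/def2-SVP//B3LYP-D3(BJ)/def2-SVP, in electronic energy in the gas phase, raises the barrier, counted from the separated molecules, by 3.9 kcal/mol. Then, with both functional and basis set changed, going from B3LYP-D3(BJ)/def2-SVP to ωB97M-V/def2-TZVP//B3LYP-D3(BJ)/def2-SVP, in electronic energy in the gas phase, raises the barrier, counted from the separated molecules, by 6.9 kcal/mol.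

Those are differences only, so what are the barriers themselves? The calculation starts from a barrier of 9.4 kcal/mol above the separated molecules, in electronic energy at B3LYP-D3(BJ)/def2-SVP in the gas phase. Second in the same order stands a barrier of 17.2 kcal/mol above the separated molecules, in electronic energy at B3LYP/def2-SVP//B3LYP-D3(BJ)/def2-SVP in the gas phase. Then comes a barrier of 13.3 kcal/mol above the separated molecules, in electronic energy at ωB97X-D/def2-SVP//B3LYP-D3(BJ)/def2-SVP in the gas phase. The fourth entry is a barrier of 16.3 kcal/mol above the separated molecules, in electronic energy at ωB97M-V/def2-TZVP//B3LYP-D3(BJ)/def2-SVP in the gas phase.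

And the two ends of the step, how far apart do they lie at each level? The optimised structures yield a reaction energy of -27.3 kcal/mol between the separate, relaxed molecules of the two sides, in electronic energy at B3LYP-D3(BJ)/def2-SVP in the gas phase. Second comes a reaction energy of -19.5 kcal/mol between the separate, relaxed molecules of the two sides, in electronic energy at B3LYP/def2-SVP//B3LYP-D3(BJ)/def2-SVP in the gas phase. Third stands a reaction energy of -33.8 kcal/mol between the separate, relaxed molecules of the two sides, in electronic energy at ωB97X-D/def2-SVP//B3LYP-D3(BJ)/def2-SVP in the gas phase. The fourth entry is a reaction energy of -28.8 kcal/mol between the separate, relaxed molecules of the two sides, in electronic energy at ωB97M-V/def2-TZVP//B3LYP-D3(BJ)/def2-SVP in the gas phase.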